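One bond has to be made and one has to be broken in `COC(=O)[CH-:1][S@+:4](C)[CH2:7][C:9](Br)=[CH2:6]>>COC(=O)[C@@H:1]([CH2:6][C:9](Br)=[CH2:7])[S:4]C`: C6-C1 forms and C7-S4 breaks. Read the left side from the ester group. C1 carries that ester and the negative charge, and it is bonded to the positive sulfur S4, which also holds a methyl group and the methylene carbon C7. C7 is joined to C9, which bears the bromine and a double bond to the methylene end C6. On the right side, C1 is still bonded to S4, now a neutral sulfur, and it has gained C6 as a new neighbour. C9-C7 rises to a double bond, C6-C9 drops to a single bond, and the bromine stays on C9. As drawn, from left to right, this step is a [2,3]-sigmatropic rearrangement of an allylic sulfonium or ammonium ylide.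

A chemist planning this step has plain questions. How high is the barrier? What is the reaction energy? And how far do those numbers differ from level to level on the same structures?

The saddle point and the minima on both sides were optimised at B3LYP-D3(BJ)/def2-SVP, and every other level here is a single point on those geometries. Energies are given in electronic energy at B3LYP-D3(BJ)/def2-SVP in the gas phase, unless something else is named, and a barrier is counted from the reactant at its lowest located minimum. Getting from the left side to the saddle point takes a 7.5 kcal/mol barrier in electronic energy above the reactant at its lowest located minimum at B3LYP-D3(BJ)/def2-SVP in the gas phase. For the whole step, the calculation finds a reaction energy in electronic energy between the separate, relaxed molecules of the two sides at B3LYP-D3(BJ)/def2-SVP in the gas phase that comes to -37.4 kcal/mol.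

Now the single points, one level at a time. The first two use one functional with two basis sets. The first of the pair gives the step an 8.3 kcal/mol barrier in electronic energy above the reactant at its lowest located minimum at B3LYP/def2-SVP//B3LYP-D3(BJ)/def2-SVP in the gas phase. Its figure for the two ends is a reaction energy in electronic energy between the separate, relaxed molecules of the two sides at B3LYP/def2-SVP//B3LYP-D3(BJ)/def2-SVP in the gas phase that comes to -37.9 kcal/mol. Going from B3LYP-D3(BJ)/def2-SVP to B3LYP/def2-SVP//B3LYP-D3(BJ)/def2-SVP, in electronic energy in the gas phase, moves the barrier, counted from the reactant at its lowest located minimum, by 0.8 kcal/mol, which counts as about the same. The second of the pair gives the step an 8.1 kcal/mol barrier in electronic energy above the reactant at its lowest located minimum at B3LYP/6-31G(d)//B3LYP-D3(BJ)/def2-SVP in the gas phase. For the two ends it has a reaction energy in electronic energy between the separate, relaxed molecules of the two sides at B3LYP/6-31G(d)//B3LYP-D3(BJ)/def2-SVP in the gas phase that comes to -39.2 kcal/mol. Going from B3LYP-D3(BJ)/def2-SVP to B3LYP/6-31G(d)//B3LYP-D3(BJ)/def2-SVP, in electronic energy in the gas phase, moves the barrier, counted from the reactant at its lowest located minimum, by 0.6 kcal/mol, which counts as about the same.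

The next two single points share another functional, again with two basis sets. Here the first gives the step a 10.2 kcal/mol barrier in electronic energy above the reactant at its lowest located minimum at PBE0-D3(BJ)/def2-SVP//B3LYP-D3(BJ)/def2-SVP in the gas phase. The two ends stand at a reaction energy in electronic energy between the separate, relaxed molecules of the two sides at PBE0-D3(BJ)/def2-SVP//B3LYP-D3(BJ)/def2-SVP in the gas phase that comes to -37.6 kcal/mol. Going from B3LYP-D3(BJ)/def2-SVP to PBE0-D3(BJ)/def2-SVP//B3LYP-D3(BJ)/def2-SVP, in electronic energy in the gas phase, raises the barrier, counted from the reactant at its lowest located minimum, by 2.7 kcal/mol. Its partner gives the step a 12.4 kcal/mol barrier in electronic energy above the reactant at its lowest located minimum at PBE0-D3(BJ)/def2-TZVP//B3LYP-D3(BJ)/def2-SVP in the gas phase. The two ends then stand at a reaction energy in electronic energy between the separate, relaxed molecules of the two sides at PBE0-D3(BJ)/def2-TZVP//B3LYP-D3(BJ)/def2-SVP in the gas phase that comes to -32.1 kcal/mol. Going from B3LYP-D3(BJ)/def2-SVP to PBE0-D3(BJ)/def2-TZVP//B3LYP-D3(BJ)/def2-SVP, in electronic energy in the gas phase, raises the barrier, counted from the reactant at its lowest located minimum, by 4.9 kcal/mol.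

One single point remains, with a functional of its own. It gives the step a 14.7 kcal/mol barrier in electronic energy above the reactant at its lowest located minimum at M06-2X/def2-TZVP//B3LYP-D3(BJ)/def2-SVP in the gas phase. Its figure for the two ends is a reaction energy in electronic energy between the separate, relaxed molecules of the two sides at M06-2X/def2-TZVP//B3LYP-D3(BJ)/def2-SVP in the gas phase that comes to -34.7 kcal/mol. Going from B3LYP-D3(BJ)/def2-SVP to M06-2X/def2-TZVP//B3LYP-D3(BJ)/def2-SVP, in electronic energy in the gas phase, raises the barrier, counted from the reactant at its lowest located minimum, by 7.2 kcal/mol.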